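How high is the barrier when this ring folds out of its resting shape, and where does the fold carry it? Here is the molecule we have on the board: `c1c(noc1C(C)(C)C)N[C:4]([C@H:6]1[N:7]([CH2:1][CH2:2][CH2:8][CH2:3]1)[CH2:5]C(C)C)=O`.

No bond forms or breaks: this is a piperidine ring moving out of its chair. We trace the ring atom by atom: N7 bonds to C1, the methylene carbons C1-C2-C8-C3 run round in a chain, C3 bonds to C6, and C6 returns to N7. C8 sits across the ring from N7, and C2 sits across from C6. The source of both geometries and energies is a neural network potential named OrbMol v2.

Now we look at what hangs on the ring. C6 holds C4, the carbonyl carbon of an amide, and the amide nitrogen leads out to an isoxazole ring bearing a tert-butyl group. N7 holds C5, the methylene carbon of an isobutyl group. These substituents sit on neighbouring ring atoms, joined by the C6-N7 bond, and they ride along as the ring folds. The moving part is the ring itself.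

The drawing leaves several things open. How do C4 and C5 stand in the starting chair, axial or equatorial? Is this chair the lower of the pair? What shape waits at the end of the step? Does the pucker of the ring deepen along the way, and does the angle sum at N7 change?

C4 on C6 is equatorial and C5 on N7 is axial in the starting chair. Whether this chair is the lower of the two was not computed. The two minima are a chair and a twist-boat. In the chair the ring's puckering amplitude is 0.56 Å, at the top 0.56 Å, in the twist-boat 0.74 Å. The angle sum at N7 moves from about 335° through 335° at the top to about 335°.

The potential was fitted to ωB97M-V with def2-TZVPD. With the shapes on the board, we turn to the energies along this path. Energies are gas-phase electronic energy, counted from the starting minimum. Climbing out of the chair, we write down a barrier of 8.7 kcal/mol. The barrier comes from a single starting conformer. The end lies 5.1 kcal/mol above the start. Beside these we note a barrier of 3.6 kcal/mol for the way back. The step stops short of the opposite chair, which was not calculated.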